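How much of the new bond exists when this molecule stands at its saddle point? Let us put the step on the board and read it: `CC[C:9]#[N+:1][CH-:2]/[C:5](C(F)(F)F)=[N:8]/C>>CC[c:9]1[n:1][cH:2][c:5](C(F)(F)F)[n:8]1C`. The step drawn here, read from left to right, is a ring closure of a C-imidoyl nitrile ylide to an imidazole.

Walking along the left-hand structure from the ethyl end, we meet C9, N1, C2, C5 and N8, in that order. C9 carries the ethyl group and is drawn triply bonded to N1, which holds a formal positive charge. C2 bears one hydrogen and a formal negative charge. C5 carries the trifluoromethyl group and is drawn doubly bonded to N8, and N8 carries a methyl group. On the right, the same five atoms make up a five-membered ring.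

C9 and N8 are the two ends of the chain, so the bond that has to form is C9-N8. That leaves three neighbouring bonds for us to watch: C9-N1, C2-C5 and C5-N8, each drawn differently on the two sides. So we have some questions on the board. How wide is the gap between the two ends at the transition state? What have the neighbouring bonds done by then? As the ends meet, does charge move on either of them?

Let us fix our terms: bond orders are Wiberg bond orders in the IAO basis and charges are IAO charges, at B3LYP-D3(BJ)/def2-SVP. The optimised saddle point has C9-N8 measuring 2.68 Å at the transition state. For comparison, the calculation has C9-N8 measuring 1.37 Å at the product end of the path.

Back at the saddle point, we read a bond order of 0.17 for C9-N8 at the transition state. C9-N8 has covered 7% of the way to its product bond order. Its three neighbours stand at a bond order of 1.17 for C2-C5, a bond order of 2.13 for C9-N1 and a bond order of 1.71 for C5-N8. Where on the path does all this place us? The transition state is early.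

Now the charges on the two ends, each taken from reactant to saddle point. C9 carries 0.05 e on C9 at the reactant end of the path and 0.11 e on C9 at the transition state. N8 carries -0.30 e on N8 at the reactant end of the path and -0.31 e on N8 at the transition state.

That leaves the energies, and we ask how high the climb is and where the step ends. The level is ωB97M-V/def2-TZVP//B3LYP-D3(BJ)/def2-SVP in the gas phase, the energies are given in electronic energy and a barrier is counted from the minimum at the reactant end of the path, unless something else is named. The climb to the saddle point comes out as a 0.5 kcal/mol barrier at ωB97M-V/def2-TZVP//B3LYP-D3(BJ)/def2-SVP in the gas phase, in electronic energy, above the minimum at the reactant end of the path. The step ends with a reaction energy of -70.3 kcal/mol at ωB97M-V/def2-TZVP//B3LYP-D3(BJ)/def2-SVP in the gas phase, in electronic energy, between the minima at the two ends of the path.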